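The reactant `C[C@@H:5]1[O:7][O:3][O:2][C@H:6]1C` is a five-membered ring made of three oxygens in a row, O7, O3 and O2, and two carbons. C5 is bonded to O7, C6 to O2, and each of the two carbons carries one methyl group and one hydrogen.

What has to happen to reach `C[CH:5]=[O:7]` and `C/[CH:6]=[O+:2]\[O-:3]`? C6-C5 breaks and O3-O7 breaks. O7-C5 rises to a double bond, C6-O2 rises to a double bond, and O3 stays on O2 as the terminal atom with the formal negative charge.

How high would one put the climb from the structures alone? The forecaster reasoned that weak oxygen-oxygen bonds in a small ring should keep the barrier down. It reasoned that the methyl groups should steady both the developing carbonyl and the charge-separated fragment. The forecaster pictured the charge-separated fragment as costly in energy, so it expected the two products to lie clearly above the ring. The barrier was expected to sit only somewhat above that reaction energy.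

An energy needs a convention: what follows is electronic energy at ωB97M-V/def2-TZVP on geometries from B3LYP-D3(BJ)/def2-SVP in the gas phase wherever nothing else is named, with each barrier counted from the reactant at its lowest located minimum. For the bare electronic quantity the saddle point stands at a barrier in electronic energy above the reactant at its lowest located minimum at ωB97M-V/def2-TZVP//B3LYP-D3(BJ)/def2-SVP in the gas phase that comes to 26.3 kcal/mol. On the height of the climb, the blind forecast of 18.0 kcal/mol for the barrier in electronic energy above the reactant at its lowest located minimum at ωB97M-V/def2-TZVP//B3LYP-D3(BJ)/def2-SVP in the gas phase lies 8.3 kcal/mol under the calculated value. The blind forecast of 11.0 kcal/mol for the reaction energy in electronic energy between the separate, relaxed molecules of the two sides at ωB97M-V/def2-TZVP//B3LYP-D3(BJ)/def2-SVP in the gas phase lies 9.9 kcal/mol over the calculated value.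

What does the vibrational ground level do to this number? With it included, the calculation has a barrier in electronic energy with zero-point energy above the reactant at its lowest located minimum at ωB97M-V/def2-TZVP//B3LYP-D3(BJ)/def2-SVP in the gas phase that comes to 24.2 kcal/mol. The thermal step beyond that leads to a barrier in enthalpy above the reactant at its lowest located minimum at ωB97M-V/def2-TZVP//B3LYP-D3(BJ)/def2-SVP in the gas phase that comes to 24.4 kcal/mol.

Next comes the free energy, for which the same saddle point shows a barrier in free energy (harmonic, 1 atm) above the reactant at its lowest located minimum at ωB97M-V/def2-TZVP//B3LYP-D3(BJ)/def2-SVP in the gas phase that comes to 24.2 kcal/mol. Treating the soft vibrations differently yields a barrier in free energy (low modes after Grimme, 1 atm) above the reactant at its lowest located minimum at ωB97M-V/def2-TZVP//B3LYP-D3(BJ)/def2-SVP in the gas phase that comes to 24.0 kcal/mol.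

Which standard state is meant? For a dissolved species the standard state of a free energy is a fixed unit concentration of each species, whereas for a gas it is a fixed unit pressure. With one molecule on the reactant side, the computed result is a barrier in free energy (harmonic, 1 M) above the reactant at its lowest located minimum at ωB97M-V/def2-TZVP//B3LYP-D3(BJ)/def2-SVP in the gas phase that comes to 24.2 kcal/mol.

From where is the count taken? The other starting point available is the end of the path itself, and counting from there the calculation arrives at a barrier in electronic energy above the minimum at the reactant end of the path at ωB97M-V/def2-TZVP//B3LYP-D3(BJ)/def2-SVP in the gas phase that comes to 26.3 kcal/mol. ωB97M-V/def2-TZVP puts the barriers of this class too high, and here B3LYP-D3(BJ)/def2-SVP happens to be the better guide: in the gas phase it gives this step an electronic barrier of 16.6 kcal/mol above the minimum at the reactant end of the path.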